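I start with the drawing. The 2-pyridyl reactant is `C[C:9](=O)[O:5]/[CH:3]=[CH:7]\[C:2](=[O:8])c1ccccn1`, and the phenyl reactant is `C[C:9](=O)[O:5]/[CH:3]=[CH:7]\[C:2](=[O:8])c1ccccc1`. An acetyl group sits on O5. O5 sits on C3, C3 is double-bonded to C7, and C7 joins the ketone carbon C2, which carries O8. I write the 2-pyridyl step out: `C[C:9](=O)[O:5]/[CH:3]=[CH:7]\[C:2](c1ccccn1)=[O:8]>>C[C:9](=O)[O:8]/[C:2](c1ccccn1)=[CH:7]\[CH:3]=[O:5]`. The acetyl carbon C9 changes oxygens. O8-C9 forms and O5-C9 breaks. C2-C7 and C3-O5 each rise to a double bond, while O8-C2 and C7-C3 each drop to a single bond.

One group differs, the one on C2. That atom sits directly next to O8, the oxygen that takes up C9.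

The forecaster reasoned that the barrier would hang on how willing O8 would be to give density to C9. A phenyl ring on C2 should push density into the ketone and help O8 attack. A 2-pyridyl ring should pull density out of O8 through its nitrogen and make that oxygen a weaker attacker. The forecaster expected any ring effect to be damped with C9 sitting between both oxygens. The forecaster concluded that the phenyl member would have the lower barrier, and it guessed a figure for the gap.

Energies are given in electronic energy at ωB97M-V/def2-TZVP//B3LYP-D3(BJ)/def2-SVP in the gas phase, unless something else is named, and a barrier is counted from the reactant at its lowest located minimum. On the order of the two members, the blind forecast that the phenyl member would have the lower barrier holds: the barrier in electronic energy above the reactant at its lowest located minimum at ωB97M-V/def2-TZVP//B3LYP-D3(BJ)/def2-SVP in the gas phase for the 2-pyridyl member, 17.4 kcal/mol, is higher than that for the phenyl member, 16.0 kcal/mol. The blind forecast of 1.5 kcal/mol for the gap by which the phenyl member would lie below the other, both barriers taken in electronic energy above the reactant at its lowest located minimum at ωB97M-V/def2-TZVP//B3LYP-D3(BJ)/def2-SVP in the gas phase, came out 0.1 kcal/mol too large, which counts as a hit. For the swap on C2, the barrier in electronic energy above the reactant at its lowest located minimum at ωB97M-V/def2-TZVP//B3LYP-D3(BJ)/def2-SVP in the gas phase of the phenyl member lies 1.4 kcal/mol below that of the 2-pyridyl member.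

Now I put the two transition states side by side. The bond I ask about at the start is O8-C9, next to the changed group. Then comes O5-C9, at the other end of the chain. I also want the charges on O8, O5 and C9, and how evenly the bonds change. By bond order is meant the Wiberg bond order in the IAO basis, by charge the IAO charge, at B3LYP-D3(BJ)/def2-SVP. On all of these, the two members are about the same in the mean share of their change in bond order that the two forming and breaking bonds have made, the charge on O8, the charge on O5, the charge on C9 and the synchronicity, all at the transition state.

Where on the path does the saddle point sit? The transition state is central in both members.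

Where does the step end? Both products carry the acetyl group on O8 and an aldehyde at C3. The reaction energy in electronic energy between the separate, relaxed molecules of the two sides at ωB97M-V/def2-TZVP//B3LYP-D3(BJ)/def2-SVP in the gas phase for the 2-pyridyl member, 3.1 kcal/mol, and that for the phenyl member, 2.3 kcal/mol, are about the same.

One comparison of the two barriers remains: the barrier in electronic energy above the reactant at its lowest located minimum at B3LYP-D3(BJ)/def2-SVP in the gas phase for the 2-pyridyl member, 14.4 kcal/mol, is higher than that for the phenyl member, 13.1 kcal/mol.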